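We begin at the ethyl end of the board: `[cH:4]1cc(Cl)c[c:5]([Cl:6])[c:9]1-[c:3]1[c:7](c(N)nc([n:2]1)N(CC)C)[CH2:8]N`. The ethyl and methyl groups share a nitrogen, and that nitrogen sits on the pyrimidine carbon between the two ring nitrogens. Walking round the six-membered ring, we pass the carbon with the amino group, reach C7 with its aminomethyl group, and arrive at C3. The moving part is C3-C9, and the chlorinated benzene ring turns about it. The step is a biaryl-type turn through the plane. Next to the axis, C7 bears a methylene carbon, N2 is bare, C5 bears a chlorine and C4 bears a hydrogen. The coordinates and energies stem from OrbMol v2 (a neural network potential). In the flat form C7 lines up with C4, and N2 with C5.

The forecaster looked at the flanks of the axis and judged the start strongly twisted, with conjugation too weak to pull the rings flat and the chlorine lone pairs repelling the lone pair on N2. This passage seemed the kinder of the flat forms, as the aminomethyl group met only H4 and the chlorine met only the nitrogen lone pair, whereas chlorine against aminomethyl looked far worse. Even so, the forecaster saw trouble on both flanks at once. The methylene pressing on H4 seemed to cost about what an ortho methyl costs against a hydrogen, although it could turn to straddle H4 with its amine held out of the plane. Chlorine facing N2 looked set to add electrostatic and contact repulsion, softened by the absence of any substituent on that nitrogen. Splayed exocyclic bonds, a bent axis and a little regained conjugation promised to give some of this back, and the forecaster settled on a moderate barrier.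

Now we turn to the calculation. The potential aims to copy ωB97M-V in def2-TZVPD. The twist about C3-C9 runs from about 65° at the start to 11° at the saddle point and to about 80° at the end. On the twist at the start the forecaster offered 70°, which is about 5° too wide. The torsion angle C7-C3-C9-C5 is 169° in the transition structure. Where C7 passes C4, H8···H4 closes to 1.81 Å at the transition state. Where N2 passes C5, the nearest approach is N2···Cl6 at 2.83 Å. At the start C3-C9 is 1.49 Å, at the transition state 1.51 Å, at the end 1.49 Å. The angle C3-C9-C5 reads 124° at the saddle, against 122° at the start and 121° at the end. Gas-phase electronic energy is meant, counted from the starting minimum. The profile gives a climb of 15.4 kcal/mol to the saddle point. The path was traced from one starting conformer. For the barrier the forecast stood at 10.0 kcal/mol, 5.4 kcal/mol too low. The step ends 2.1 kcal/mol above its start. That leaves a return barrier of 13.3 kcal/mol. Only this passage was computed, not the one that brings C7 past C5.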